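A: The forecaster thought first of a methoxy oxygen handed from a saturated carbon to the ketene carbon over the carbon between them. The reactant is `C[O:2][C:1](C)(C)[C:6](C)=[C:5]=O` and the product is `C[O:2][C:5](=O)[C:6](C)=[C:1](C)C`.

B: What do the drawn structures demand?

A: C1-O2 breaks and C5-O2 forms. C6-C1 rises to a double bond and C5-C6 drops to a single bond. The reacting atoms C1, C6, C5 and O2 make a ring of four.

B: How high did the forecaster put the barrier, and on what grounds?

A: The forecaster reasoned that the oxygen lone pair would do the bonding work toward an empty orbital on the ketene carbon. It reasoned that this would spare the shift the cost of a purely suprafacial four-electron shift. The forecaster argued that the two methyl groups on C1 should stabilise positive charge developing there and should leave the departing bond weak. Against that, the forecaster reasoned that a carbon-oxygen single bond at a saturated carbon would have to break inside a four-membered arrangement. The barrier was expected to be neither small nor prohibitive.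

B: And the geometry?

A: The forecaster expected both partial bonds to be long and fairly balanced. It reasoned that the ketene carbon would be very electrophilic and would bond to oxygen readily once contact begins. The forecaster judged that the breaking bond would be stretched only somewhat and that the forming bond would not be short. The transition state was expected to be central.

B: Then the saddle point itself. What are the two distances to oxygen?

A: The calculation gives C1-O2 at 1.97 Å and C5-O2 at 1.63 Å at the transition state.

B: Lengths of a breaking and a forming bond are hard to set against each other. What do the bond orders say?

A: A word on definitions: the charges are IAO charges and the bond orders are of Wiberg's kind, in the IAO basis, at B3LYP-D3(BJ)/def2-SVP on the data set's geometries. With that, the calculation gives C1-O2 with a bond order of 0.41 at the transition state and C5-O2 with a bond order of 0.62. On the two bonds to oxygen: at the transition state, C1-O2 and C5-O2 are about equally far along.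

B: How far is that in share of the change?

A: On the average: the two forming and breaking bonds have made 58% of their change in bond order on average at the transition state.

B: And the carbon skeleton of the ring?

A: The calculation gives C6-C1 with a bond order of 1.18 and C5-C6 with a bond order of 1.39.

B: The forecaster spoke of charge on C1. What sits on the atoms?

A: The calculation puts C1 with a charge of 0.27 e, C5 with a charge of 0.43 e and O2 with a charge of -0.37 e.

B: Now the energies. What is the convention?

A: For every energy that comes now, barriers are counted from the reactant as the data set optimised it on its own; unless something else is named they are given in electronic energy, in the gas phase, at B3LYP-D3/TZVP. The saddle point and the energies, at B3LYP-D3/TZVP, come from the RGD1 data set, which assigned the saddle point to this reaction with a trained classifier and reports no path followed from it at a DFT level; ours, on the data set's geometries, are the bond orders and charges, at B3LYP-D3(BJ)/def2-SVP. The data set lists this step in the opposite direction: the side told here as the reactant is the one that it lists as the product, and the barrier told here is counted from the data set's own energies of the saddle point and of that side.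

B: The barrier, then.

A: The calculation gives a barrier in electronic energy at B3LYP-D3/TZVP in the gas phase (above the reactant as the data set optimised it on its own) that comes to 36.8 kcal/mol.

B: And between the two sides?

A: The calculation gives a reaction energy in electronic energy at B3LYP-D3/TZVP in the gas phase (between the molecules of the two sides, each as the data set optimised it on its own) that comes to -22.5 kcal/mol. For the way back it gives a reverse barrier in electronic energy at B3LYP-D3/TZVP in the gas phase (above the product as the data set optimised it on its own) that comes to 59.3 kcal/mol.

B: Item by item, then. The barrier?

A: On the barrier: the blind forecast of 31.0 kcal/mol for the barrier in electronic energy at B3LYP-D3/TZVP in the gas phase (above the reactant as the data set optimised it on its own) came out 5.8 kcal/mol too low.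

B: The breaking bond?

A: On C1-O2: the blind forecast of 1.95 Å for C1-O2 at the transition state came out 0.02 Å too short, which counts as a hit.

B: The forming bond?

A: On C5-O2: the forecast of 1.85 Å for C5-O2 came out 0.22 Å too long.

B: And the position of the saddle point?

A: On the position: the blind forecast that the transition state would be central holds: the saddle point is central.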